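Groups at the reacting atoms, read straight off the drawing: `C/[N:4]=[N+:6](\C)[N-:3]C(=O)C(F)(F)F.C[C:9]([N+](=O)[O-])=[CH2:1]>>C[N:4]1[N:6](C)[N:3](C(=O)C(F)(F)F)[C@@:9](C)([N+](=O)[O-])[CH2:1]1`. The three-nitrogen molecule on the left is `C/[N:4]=[N+:6](\C)[N-:3]C(=O)C(F)(F)F`. Its chain runs N4, N6, N3. N4 carries a methyl group and is drawn double-bonded to N6. N6 carries a second methyl group and the formal plus charge. N3 carries the formal minus charge and a trifluoroacetyl group: a carbonyl carbon attached directly to N3, with a trifluoromethyl group on that carbonyl carbon. The other molecule is `C[C:9]([N+](=O)[O-])=[CH2:1]`. Its double bond joins C1 and C9. C1 is a methylene end, with two hydrogens and no other group. C9 carries a methyl group and a nitro group, with the nitro nitrogen attached directly to C9 and bearing its own pair of formal charges.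

As drawn, from left to right, this step is a 1,3-dipolar cycloaddition of an azimine to an alkene.

Now the account of the step, atom by atom. The product is `C[N:4]1[N:6](C)[N:3](C(=O)C(F)(F)F)[C@@:9](C)([N+](=O)[O-])[CH2:1]1`. Two bonds form, N4-C1 and N3-C9. Read by groups, the methylene end of the alkene goes onto the nitrogen with the methyl group at the end of the chain, and the carbon with the methyl and nitro groups goes onto the nitrogen with the trifluoroacetyl group. N4-N6 drops to a single bond. C1-C9 drops to a single bond. N6-N3 is drawn single on both sides. No bond is drawn as breaking, so all three of the old links between these atoms are still there in the product. Going round the product, the ring runs N4, N6, N3, C9, C1 and back to N4, five atoms as drawn. The formal plus on N6 and the formal minus on N3 are gone from the drawn product, while the nitro group keeps its own pair. Every substituent stays where it was: N4 and N6 each still bear a methyl group, N3 still bears the trifluoroacetyl group, and C9 still bears the methyl and nitro groups. C9 now has four different groups and is drawn with one definite configuration. C1 is now a ring methylene, bound to N4 and C9. At the saddle point the reacting atoms form a ring of five atoms, and the arrangement is exo.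

How far a bond has come means the share that it has made of its change in Wiberg bond order between the path's two ends; energies are electronic, at B3LYP-D3(BJ)/def2-SVP, in the gas phase, counted from the complex of the two partners. 13.2 kcal/mol up to the saddle point, -32.7 kcal/mol from end to end of the path. The saddle point in numbers: N4-C1 1.93 Å (bond order 0.49) and N3-C9 2.35 Å (bond order 0.25). There the two forming bonds have come 37% of their way on the mean; in its class, 212 steps computed alike, the median is 38% and eight of ten lie between 34% and 42%: this step lies inside that span. Up to a reaction energy of -29.1 kcal/mol, their median, these steps make up the more downhill half, with saddle points at a median of 37%; the other half at 39%: in this class the bonds have come less far at the saddle points of the more downhill steps; this step is of the more downhill half. Three classes computed alike, in the order of their median reaction energies, each with that median and with the median of how far the bonds have come at its saddle points: 127 steps of the kind a 1,2-shift of hydrogen in a singlet carbene: -55.2 kcal/mol, 48%; this step's own class, 212 steps: -29.1 kcal/mol, 38%; 701 steps of the kind an electrocyclic ring opening of a cyclobutenone to a vinylketene: -1.1 kcal/mol, 59%. On a next step of this step's class allow for 4 points to either side of the class's median: eight of ten or more of its steps lie within that; less far the more downhill that next step is.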